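Which groups sit next to the metal, and how costly is this step for the ketone? The ketone is a thienyl chromanone and the complex is an iridium hydride, and the whole step reads like this: `Cc1ccc2c(c1)O[C@@H](c1cccs1)C[C:2]2=[O:7].[IrH+:4]<-1<-2<-3<-4<-5([N:3](S(C)(=O)=O)CC[NH2:1]5)<-[c-]5(C)[c]1(C)[c]2(C)[c]3([c]54C)C>>Cc1ccc2c(c1)O[C@@H](c1cccs1)C[C@@H:2]2[OH:7].[Ir+:4]<-1<-2<-3<-45(<-[c]6([c]1(C)[c]4([c]2(C)[c-]63C)C)C)[N:3](S(C)(=O)=O)CC[NH:1]5`. In the starting complex Ir4 holds pentamethylcyclopentadienyl and a mesylated ethylenediamine. The neural network potential OrbMol v2 provided the energies and structures. Before reading further, learn the notation of the drawing. Arrows in the drawing mark atoms through which ligands lend electrons to the metal, and neighbouring carbons with arrows are held side-on as one unit. The charges drawn on the metal and on its ring cancel, and the complex is neutral. Now find the atoms that travel: H4 sits on Ir4, and H1 sits on N1, the nitrogen of the chelate ring that keeps its hydrogen, while N3 carries the sulfonyl group. In kind, the step is a transfer of two hydrogens, one from iridium and one from nitrogen, to a carbonyl group. By the drawing, C2-H4 and O7-H1 form, and Ir4-H4 and N1-H1 break. This is one step of the cycle, from a complex taken as formed. At the start and at the end the two molecules make up a single complex. On the organic partner, C2 carries O7 and is bonded to a benzene ring bearing a methyl group, and a ring oxygen links that benzene ring to the carbon holding the thiophene. The aromatic ring on C2 points away from the ring ligand of Ir4, and the opposite arrangement was not computed.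

The forecaster saw the drawing, the kind of step, the method and a note on the starting form, but no number. The forecaster reasoned that the methylated ring ligand pushed density onto iridium, making H4 a fairly good hydride donor despite a strong iridium-hydrogen bond. It took H1 as acidified by coordination and already hydrogen-bonded to O7 at the start, a stabilisation that raised the apparent barrier somewhat. It saw C2 as a conjugated aryl ketone carbon, weakened as an electrophile by donation from the ring oxygen ortho to the carbonyl, with the loss of conjugation on reduction adding cost. It pictured one concerted, asynchronous outer-sphere transfer, hydride first and the proton sliding over afterwards at little further cost, and judged the gas-phase barrier moderate. For the products it took an alcohol, probably still hydrogen-bonded, and an amido complex stabilised by nitrogen-to-metal donation, with the new bonds roughly paying for the lost ones and the conjugation, leaving the step mildly uphill. It reasoned that such a step implied a saddle point slightly past the middle.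

Now for what the calculation found. OrbMol v2 imitates ωB97M-V/def2-TZVPD, and a small network trained at that level on similar steps corrected the electronic energies. The electronic energies contain no zero-point energy, and a hydrogen moves in this step. Barriers count from the first minimum, as gas-phase electronic energy. The path from the complex crosses a saddle point 26.9 kcal/mol above the start. Only one starting arrangement and conformer of the partners was followed. The guess for the barrier, 11.0 kcal/mol, came out 15.9 kcal/mol too low. The second minimum sits 7.5 kcal/mol above the first. On the end minus the start the forecaster gave 4.0 kcal/mol, which is 3.5 kcal/mol too low.

Turn next to the geometry. The hydride still bridges metal and carbon at the transition state, nearer to carbon, while the proton is on the move. Follow H4 first. Ir4-H4 passes from 1.60 Å at the outset to 1.92 Å at the top. The forecast of 1.75 Å for Ir4-H4 at the saddle came out 0.17 Å too short. At the top C2-H4 is 1.25 Å, at the finish 1.10 Å. The guess for C2-H4 at the saddle, 1.50 Å, turned out 0.25 Å too long. Then follow H1. At the outset N1-H1 is 1.02 Å, at the top 1.12 Å. O7-H1 is 0.99 Å at the finish. No length is given for O7-H1 at the transition state, where the method is less certain. The carbonyl bond and the metal's nitrogens take part as well. At the outset O7-C2 is 1.22 Å, at the top 1.31 Å, at the finish 1.40 Å. Ir4-N1 passes from 2.15 Å through 2.10 Å at the top to 1.99 Å. Ir4-N3 stands at 2.07 Å at the top, against 2.12 Å at the outset and 2.00 Å at the finish. Finish with the angles along the two moving hydrogens. At the top the angle Ir4-H4-C2 comes to 154°. At the top the angle N1-H1-O7 comes to 166°.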